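Which bonds have to be made and broken in `CO[C@H:8](C)[CH2:4][S@:5](C)=[O:3]>>CO[C:8](C)=[CH2:4].C[S:5][OH:3]`? H8-O3 forms, H8-C8 breaks, C4-S5 breaks, S5-O3 drops to a single bond, and C8-C4 rises to a double bond. The step drawn here, read from left to right, is a sulfoxide syn elimination.

What are you starting from? Take `CO[C@H:8](C)[CH2:4][S@:5](C)=[O:3]`, an open chain with no ring, and walk along it with me. C8 carries four different things: a methoxy group, a methyl group, H8 and the methylene carbon C4. C4 carries two hydrogens of its own and is joined to C8 on one side and to S5 on the other. S5 carries a methyl group and O3, the sulfoxide oxygen. Both C8 and S5 are drawn as stereocentres.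

Where does H8 have to go? It starts on carbon C8 and ends on oxygen O3. Count along the chain from O3 through S5 and C4 to C8, and you find three bonds between those two atoms as drawn. What about the other groups? The methoxy group and the methyl group on C8, and the methyl group on S5, take no part in the bonds that change.

And what do you end up with? One product is `[CH2:4]=[C:8](C)OC`, whose new feature is the double bond between C8 and C4: C8 bears the methoxy and methyl groups, and C4 is now a terminal methylene. The other is `C[S:5][OH:3]`, a sulfenic acid, in which S5 bears its methyl group and O3, and O3 now bears the former H8.

The geometries come from B3LYP-D3(BJ)/def2-SVP; the barriers, electronic energies in the gas phase, count from the reactant at its lowest located minimum. +6.5 kcal/mol: by so much this step's barrier moves from B3LYP-D3(BJ)/def2-SVP, 27.4 kcal/mol, to B3LYP-D3(BJ)/def2-TZVP, 33.9 kcal/mol. The 35 steps of its class computed alike show +6.5 kcal/mol in the median for that change, eight of ten between +6.0 kcal/mol and +7.2 kcal/mol: this step lies inside that span. In eight of ten or more of these steps the class's median, added to the barrier at B3LYP-D3(BJ)/def2-SVP, gave the barrier at B3LYP-D3(BJ)/def2-TZVP to within 0.7 kcal/mol: on a next step of the class computed alike allow for that much. For this step the sum is 33.9 kcal/mol and the barrier at B3LYP-D3(BJ)/def2-TZVP 33.9 kcal/mol: 0.0 kcal/mol apart, within the allowance; with nothing added the two barriers lie 6.5 kcal/mol apart; this step is itself among the 35 steps counted.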